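What exactly changes between the ring on the left of this step and the two molecules on the right?

Start with the groups at the reacting atoms in the drawing: `FC(F)(F)[C:6]1=[C:1](c2ncco2)[C:5](=[O:3])[C:4](=[O:2])[O:9]1>>[O+:2]#[C-:4].FC(F)(F)[C:6](=[O:9])[C:1](c1ncco1)=[C:5]=[O:3]`. C6 carries a trifluoromethyl group, and C1 carries an oxazole ring, joined through the carbon that lies between that ring's nitrogen and oxygen. The step drawn here, read from left to right, is a loss of carbon monoxide from a furan-2,3-dione to an alpha-oxoketene.

The reactant is a five-membered ring with one oxygen atom in it. Within that ring, O9 joins C6 to C4, C6 and C1 share a double bond, and C5 and C4 are neighbouring carbonyl carbons, with O3 on C5 and O2 on C4.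

Two molecules stand on the right. One is carbon monoxide, `[C-:4]#[O+:2]`, drawn with a triple bond between C4 and O2, a positive charge on O2 and a negative charge on C4. The other is an open chain, `[O:3]=[C:5]=[C:1]([C:6](=[O:9])C(F)(F)F)c1ncco1`. In it, C1 holds the oxazole ring, a double bond to C5 and a single bond to C6. C5 is the ketene carbon, double-bonded to both C1 and O3, and C6 is a ketone carbon, double-bonded to O9.

Two bonds break: O9-C4 and C4-C5. No pair of atoms that was apart on the left is joined on the right. The new multiple bonds all lie between atoms that were already neighbours: O9-C6 rises to a double bond, C5-C1 rises to a double bond, and C4-O2 rises to a triple bond. C1-C6 drops to a single bond.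

By reaction energy is meant the difference between the separate, relaxed molecules of the two sides; one set of geometries, optimised at B3LYP-D3(BJ)/def2-SVP, serves both levels; electronic energies in the gas phase are used throughout. This step's reaction energy is 17.9 kcal/mol at B3LYP-D3(BJ)/def2-SVP and 9.5 kcal/mol at ωB97M-V/def2-TZVP; that is a shift of -8.4 kcal/mol. For this class (350 counted steps), the same change of level shifts the reaction energy by -8.0 kcal/mol in the median, by -8.7 kcal/mol to -6.3 kcal/mol in eight of ten; this step is among those counted and lies inside that span. On a further step of the class, its reaction energy at B3LYP-D3(BJ)/def2-SVP less 8.0 kcal/mol stands for the one at ωB97M-V/def2-TZVP, with a margin of 1.7 kcal/mol, as far as that span reaches from the median; the margin is on the shift between the two levels alone, not on how accurate either level is. Worked on this step, 17.9 kcal/mol less 8.0 kcal/mol makes 9.9 kcal/mol, where ωB97M-V/def2-TZVP gives 9.5 kcal/mol, a gap of 0.4 kcal/mol, inside the margin.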